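The ring of `C[c:9]1[n:8][n:3][n:4](-c2cccc([N+](=O)[O-])c2)[n:7]1` has five atoms: C9, N8, N3, N4 and N7. C9 carries a methyl group, and N4 carries a phenyl ring with a nitro group in the meta position. N8 and N3 are bonded to each other and bear no substituent, and N7 links C9 to N4. The labelled step is `C[c:9]1[n:8][n:3][n:4](-c2cccc([N+](=O)[O-])c2)[n:7]1>>C[C:9]#[N+:7][N-:4]c1cccc([N+](=O)[O-])c1.[N:8]#[N:3]`. As drawn, from left to right, this step is a loss of dinitrogen from a 2,5-disubstituted tetrazole to a nitrile imine. C9-N8 and N4-N3 break, so N8 and N3 leave as `N#N`. In the other product, `C[C:9]#[N+:7][N-:4]c1cccc([N+](=O)[O-])c1`, C9 keeps the methyl group and N4 keeps the aryl group, with a formal positive charge on N7 and a formal negative charge on N4.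

The forecaster reasoned that the ring would give up its stabilisation before the triple bond of dinitrogen was complete, and it expected that cost to set the barrier. It thought the methyl group on C9 should matter little. The forecaster expected the meta nitro group to stabilise the negative end at N4, and it expected this to lower the barrier and the reaction energy slightly. The forecaster judged the open-chain product a poor trade for the stabilised ring and two ring bonds; it expected the step to be uphill in electronic energy despite the stable dinitrogen.

The question now is how high the saddle point lies, and the answer depends on the kind of energy and the level quoted. Unless something else is named, an energy here is an electronic energy at ωB97M-V/def2-TZVP on geometries from B3LYP-D3(BJ)/def2-SVP in the gas phase, and a barrier is counted from the minimum at the reactant end of the path. In the calculation the step has a barrier in electronic energy above the minimum at the reactant end of the path at ωB97M-V/def2-TZVP//B3LYP-D3(BJ)/def2-SVP in the gas phase that comes to 44.3 kcal/mol. For this height, the blind forecast of 39.0 kcal/mol for the barrier in electronic energy above the minimum at the reactant end of the path at ωB97M-V/def2-TZVP//B3LYP-D3(BJ)/def2-SVP in the gas phase came out 5.3 kcal/mol too low.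

Zero-point energy comes next, with a barrier in electronic energy with zero-point energy above the minimum at the reactant end of the path at ωB97M-V/def2-TZVP//B3LYP-D3(BJ)/def2-SVP in the gas phase that comes to 40.8 kcal/mol. The enthalpy of activation is the heat content of the saddle point minus that of the reactant minimum, with zero-point and thermal vibrational energy counted in at constant pressure. Enthalpy gives a barrier in enthalpy above the minimum at the reactant end of the path at ωB97M-V/def2-TZVP//B3LYP-D3(BJ)/def2-SVP in the gas phase that comes to 41.4 kcal/mol. The free energy then comes as a barrier in free energy (harmonic, 1 atm) above the minimum at the reactant end of the path at ωB97M-V/def2-TZVP//B3LYP-D3(BJ)/def2-SVP in the gas phase that comes to 40.1 kcal/mol. The treatment of the low modes is the next choice, and it yields a barrier in free energy (low modes after Grimme, 1 atm) above the minimum at the reactant end of the path at ωB97M-V/def2-TZVP//B3LYP-D3(BJ)/def2-SVP in the gas phase that comes to 40.2 kcal/mol. For the standard state, the harmonic treatment gives a barrier in free energy (harmonic, 1 M) above the minimum at the reactant end of the path at ωB97M-V/def2-TZVP//B3LYP-D3(BJ)/def2-SVP in the gas phase that comes to 40.1 kcal/mol, and the other treatment gives a barrier in free energy (low modes after Grimme, 1 M) above the minimum at the reactant end of the path at ωB97M-V/def2-TZVP//B3LYP-D3(BJ)/def2-SVP in the gas phase that comes to 40.2 kcal/mol.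

The same geometries can also be carried to other levels. With the saddle point and the minima on both sides kept as optimised at B3LYP-D3(BJ)/def2-SVP, the barrier in electronic energy above the minimum at the reactant end of the path in the gas phase comes to 36.9 kcal/mol at B3LYP-D3(BJ)/def2-SVP, 42.3 kcal/mol at M06-2X/6-311+G(d,p), 45.2 kcal/mol at M06-2X/6-31G(d), 47.4 kcal/mol at ωB97X-D/def2-SVP and 44.3 kcal/mol at ωB97M-V/def2-TZVP. Each of these can be compared with the level of the geometry. Taken one at a time, set against B3LYP-D3(BJ)/def2-SVP, M06-2X/6-311+G(d,p)//B3LYP-D3(BJ)/def2-SVP raises the barrier, counted from the minimum at the reactant end of the path, by 5.4 kcal/mol, both in electronic energy in the gas phase. In the same comparison, set against B3LYP-D3(BJ)/def2-SVP, M06-2X/6-31G(d)//B3LYP-D3(BJ)/def2-SVP raises the barrier, counted from the minimum at the reactant end of the path, by 8.3 kcal/mol, both in electronic energy in the gas phase. Likewise, set against B3LYP-D3(BJ)/def2-SVP, ωB97X-D/def2-SVP//B3LYP-D3(BJ)/def2-SVP raises the barrier, counted from the minimum at the reactant end of the path, by 10.5 kcal/mol, both in electronic energy in the gas phase.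

The path closes on a reaction energy in electronic energy between the minima at the two ends of the path at B3LYP-D3(BJ)/def2-SVP in the gas phase that comes to 15.1 kcal/mol. The step also has a reaction energy in electronic energy between the minima at the two ends of the path at ωB97M-V/def2-TZVP//B3LYP-D3(BJ)/def2-SVP in the gas phase that comes to 16.6 kcal/mol. The blind forecast of 12.0 kcal/mol for the reaction energy in electronic energy between the minima at the two ends of the path at ωB97M-V/def2-TZVP//B3LYP-D3(BJ)/def2-SVP in the gas phase came out 4.6 kcal/mol too low.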